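How do I read this step of a ketene with an alkyne, and what margin do I keep on a further step of its class?

Start with the drawing, `O=[C:8]=[C:9](F)F.C[Si](C)(C)[C:1]#[C:4]S(C)(=O)=O>>C[Si](C)(C)[C:1]1=[C:4](S(C)(=O)=O)[C:8](=O)[C:9]1(F)F`, and with what sits on the four reacting atoms. C9 bears two fluorine atoms, and C8 bears a doubly bonded oxygen atom. C1 bears a trimethylsilyl group, with the silicon atom joined directly to it, and C4 bears a methylsulfonyl group, with the sulfur atom joined directly to it.

The step drawn here, read from left to right, is a [2+2] cycloaddition of a ketene with an alkyne to a cyclobutenone. A second start with the sulfonyl group turned by a quarter turn about its bond to the alkyne carbon led to another saddle point, higher in electronic energy (b3lyp-d3bj with def2-svp), so the saddle point given here is the lower of the two found, and its barrier is not shown to be the lowest.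

Take the left side of the drawing first. The molecule `O=[C:8]=[C:9](F)F` is difluoroketene, a chain of oxygen, C8 and C9 held by two double bonds. Its partner `C[Si](C)(C)[C:1]#[C:4]S(C)(=O)=O` is an alkyne, and C1 and C4 are its two alkyne carbons, with no hydrogen on either. The right side holds one molecule, `C[Si](C)(C)[C:1]1=[C:4](S(C)(=O)=O)[C:8](=O)[C:9]1(F)F`, and its ring has four carbon atoms. Two bonds are new there. C9-C1 forms between the difluorinated carbon and the silylated carbon, and C8-C4 forms between the carbon that bears oxygen and the sulfonylated carbon. No bond is gone outright. C9-C8 drops to a single bond, and C4-C1, triple on the left, stands double on the right. C8 is now a ketone carbon, with C4 and C9 as its two carbon neighbours.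

Each reaction energy is taken between the separate, relaxed molecules of the two sides; the energies are electronic, in the gas phase; the two levels differ in how the energy is computed, not in the structures: the geometries are those of B3LYP-D3(BJ)/def2-SVP. The reaction energy of this step is -67.4 kcal/mol at B3LYP/def2-SVP, -77.0 kcal/mol at B3LYP-D3(BJ)/def2-SVP: a shift of -9.6 kcal/mol. In this class, with 108 steps counted, the median shift is -6.2 kcal/mol, with eight of ten between -8.9 kcal/mol and -4.2 kcal/mol; this step, not one of those counted, lies under that span. Given a further step of the class, its reaction energy at B3LYP/def2-SVP less 6.2 kcal/mol stands for the one at B3LYP-D3(BJ)/def2-SVP; 2.7 kcal/mol is the margin (how far that span reaches from its median); the margin is on the shift between the two levels alone, not on how accurate either level is. Worked on this step, -67.4 kcal/mol less 6.2 kcal/mol makes -73.6 kcal/mol; the calculation at B3LYP-D3(BJ)/def2-SVP has -77.0 kcal/mol, a gap of 3.4 kcal/mol, outside the margin; taken over unchanged, the value at B3LYP/def2-SVP would lie 9.6 kcal/mol from the one at B3LYP-D3(BJ)/def2-SVP.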